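Question: for the ring contraction `[H]/N=[c:7]1/o[c:2](O)[c:5](N)[n:3]1C>>[H]/N=[C:7]1/O[C@:2]1(O)/[C:5](N)=[N:3]/C`, how does the computed barrier differ among the levels applied to one set of optimised structures?

Answer. Begin with the groups on the reacting atoms in `[H]/N=[c:7]1/o[c:2](O)[c:5](N)[n:3]1C`. C7 carries the exocyclic imine nitrogen and is bonded to the ring oxygen and to N3. N3 bears the methyl group. C5 holds the amino group and lies between N3 and C2. C2 carries the hydroxyl group and is bonded to the same ring oxygen as C7. The drawn ring has five members. In `[H]/N=[C:7]1/O[C@:2]1(O)/[C:5](N)=[N:3]/C` the oxygen, C2 and C7 make up a ring of three members, while C5 and N3 stand outside it as a side chain on C2.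

Reading one structure against the other gives the changes. C2-C7 forms and N3-C7 breaks. N3-C5 rises to a double bond, and C2-C5 drops to a single bond. At the saddle point the reacting atoms C2, C5, N3 and C7 form a ring of four atoms.

The saddle point and the minima on both sides were optimised at B3LYP-D3(BJ)/def2-SVP in the gas phase; every other level enters as a single point on those structures. Two things are open. What does going to each of the other levels do to the barrier? How high is the barrier at each of them?

The convention comes before any energy: what follows is electronic energy at B3LYP-D3(BJ)/def2-SVP in the gas phase wherever nothing else is named, with each barrier counted from the minimum at the reactant end of the path.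

The shifts are taken with the sibling of the geometry's own level at the head, then the two levels with the other basis set. Set against B3LYP-D3(BJ)/def2-SVP, B3LYP/def2-SVP//B3LYP-D3(BJ)/def2-SVP moves the barrier, counted from the minimum at the reactant end of the path, by 0.5 kcal/mol, which counts as about the same, both in electronic energy in the gas phase. Set against B3LYP-D3(BJ)/def2-SVP, M06-2X/def2-TZVP//B3LYP-D3(BJ)/def2-SVP raises the barrier, counted from the minimum at the reactant end of the path, by 2.5 kcal/mol, both in electronic energy in the gas phase. Set against B3LYP-D3(BJ)/def2-SVP, ωB97M-V/def2-TZVP//B3LYP-D3(BJ)/def2-SVP raises the barrier, counted from the minimum at the reactant end of the path, by 1.1 kcal/mol, both in electronic energy in the gas phase.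

Now the barriers themselves, in the same order of levels. At the geometry's own level the calculation gives a barrier in electronic energy above the minimum at the reactant end of the path at B3LYP-D3(BJ)/def2-SVP in the gas phase that comes to 68.5 kcal/mol. Next stands a barrier in electronic energy above the minimum at the reactant end of the path at B3LYP/def2-SVP//B3LYP-D3(BJ)/def2-SVP in the gas phase that comes to 68.0 kcal/mol. The third entry is a barrier in electronic energy above the minimum at the reactant end of the path at M06-2X/def2-TZVP//B3LYP-D3(BJ)/def2-SVP in the gas phase that comes to 71.0 kcal/mol. The series closes with a barrier in electronic energy above the minimum at the reactant end of the path at ωB97M-V/def2-TZVP//B3LYP-D3(BJ)/def2-SVP in the gas phase that comes to 69.6 kcal/mol.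

The reaction energies form a paragraph of their own. The step from `[H]/N=c1/oc(O)c(N)n1C` to `[H]/N=C1/O[C@]1(O)/C(N)=N/C` has a 24.2 kcal/mol reaction energy in electronic energy between the minima at the two ends of the path at B3LYP-D3(BJ)/def2-SVP in the gas phase. Then comes a 23.4 kcal/mol reaction energy in electronic energy between the minima at the two ends of the path at B3LYP/def2-SVP//B3LYP-D3(BJ)/def2-SVP in the gas phase. The single points on the same structures yield a 22.0 kcal/mol reaction energy in electronic energy between the minima at the two ends of the path at M06-2X/def2-TZVP//B3LYP-D3(BJ)/def2-SVP in the gas phase. The remaining entry is a 20.8 kcal/mol reaction energy in electronic energy between the minima at the two ends of the path at ωB97M-V/def2-TZVP//B3LYP-D3(BJ)/def2-SVP in the gas phase.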